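`FC(F)(F)[C:9]#[CH:1].C[S:3][OH:2]>>C[S@@:3](/[CH:1]=[CH:9]/C(F)(F)F)=[O:2]`

`FC(F)(F)c1ccc([C:9]#[CH:1])cc1.C[S:3][OH:2]>>C[S@:3](/[CH:1]=[CH:9]/c1ccc(C(F)(F)F)cc1)=[O:2]`

The two reactions shown share their class: either one, taken from left to right as drawn, is a syn addition of a sulfenic acid to an alkyne over five centres, giving the vinyl sulfoxide.

Both reactions use the same partner, the sulfenic acid `C[S:3][OH:2]`, in which S3 carries a methyl group and O2, and O2 carries H2. The other molecule on the left-hand side is a terminal alkyne in each case, with C1 bearing its own hydrogen and joined to C9 by a triple bond. The right-hand side of each reaction holds one molecule, the vinyl sulfoxide, which contains every atom of the two starting molecules. Two bonds are new on the right in both members: C1-S3 forms, which puts the sulfur on the end carbon of the chain, and C9-H2 forms, so the hydrogen that stood on oxygen now stands on C9. One bond is gone: O2-H2 breaks. The C9-C1 triple bond of the left-hand side is drawn as a double bond on the right, and the link between sulfur and oxygen, drawn single on the left, is drawn double.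

The one change between the two reactions is the group on C9. In the trifluoromethyl member, a trifluoromethyl group is bonded directly to C9, an atom whose bonds change, on both sides of the arrow. In the 4-(trifluoromethyl)phenyl member, C9 carries a benzene ring on both sides. One ring carbon is the neighbour of C9, and the trifluoromethyl group stands on the ring carbon opposite it, further off from the atoms whose bonds change.

Either member's reaction energy is a difference between the separate, relaxed molecules of the two sides: right-hand side less left-hand side; the four numbers rest on the structures optimised in the gas phase; a difference of 1.0 kcal/mol or less is too close to call; above that, the lower reaction energy is the more negative or less positive one; the reaction energies compared are electronic ones, from the single level B3LYP-D3(BJ)/def2-SVP.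

The trifluoromethyl member has a reaction energy of -32.3 kcal/mol in the gas phase, the 4-(trifluoromethyl)phenyl member one of -26.4 kcal/mol: the trifluoromethyl member is lower in reaction energy by 5.9 kcal/mol.

In a conductor-like polarizable continuum model of toluene the trifluoromethyl member shows a reaction energy of -32.5 kcal/mol, the 4-(trifluoromethyl)phenyl member one of -26.6 kcal/mol; the two differ by 5.9 kcal/mol, with the trifluoromethyl member the lower.

The difference, the 4-(trifluoromethyl)phenyl member's reaction energy less the trifluoromethyl member's, is itself a reaction energy: that of a formal exchange, the 4-(trifluoromethyl)phenyl member's reaction run forwards and the trifluoromethyl member's run backwards.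

The shifts from the gas phase to the conductor-like model of toluene are -0.2 kcal/mol (the trifluoromethyl member) and -0.2 kcal/mol (the 4-(trifluoromethyl)phenyl member); the difference is +5.9 kcal/mol both times: unchanged to the tenth.

In this class, where 217 pairs of 172 reactions are counted, one reaction energy shifts by 0.5 kcal/mol and a pair's difference by 0.3 kcal/mol (median sizes); in eight pairs out of ten the difference changes by 0.5 kcal/mol at most; a lower member is named in the gas phase in 144 pairs; in the conductor-like model of toluene that member stays lower in 137, gives way in none, and the call is too close in 7; that count includes this pair.

For a pair of the class that was not counted, the difference in the gas phase is kept as the estimate in the conductor-like model of toluene, with 0.5 kcal/mol either way covering eight cases out of ten; the ranking is kept in 137 of 144 ranked pairs; single reaction energies are shifted more, but less than twice as much: 0.5 kcal/mol against 0.3 kcal/mol in the median; whether the continuum model is right in itself, these counts do not say.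

In this pair the difference is the same to the tenth at both settings, within the rule's 0.5 kcal/mol; and the trifluoromethyl member keeps the lower reaction energy from the gas phase to the conductor-like model of toluene.

How often such an estimate holds was counted on some computed cases of the class; for further cases it may hold less often.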